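Take the labelled atoms of `c1(cc(S(=O)(=O)N(C[C:8]#[CH:3])Cc2ccc3c(c2)C=CC(C)(C)O3)ccc1OC)OC.C1CCCCC1[N:9]=[N+:6]=[N-:7]>>c12OC(C=Cc2cc(CN(C[c:8]2[n:9]([n:6][n:7][cH:3]2)C2CCCCC2)S(=O)(c2ccc(c(OC)c2)OC)=O)cc1)(C)C`. C3-N7 and C8-N9 are the bonds that must form. Which bond must break? Each of C3-C8, N9-N6 and N6-N7 remains a bond between the same atoms in the drawn product. That product carries a five-membered triazole ring.

In kind, the step is a cycloaddition of an azide to a terminal alkyne that gives the 1,5-triazole.

Which groups sit on the reacting atoms? C3 bears a hydrogen, and C8 bears a methylene group joined to the nitrogen of the sulfonyl unit. On the other partner, N9 bears the cyclohexyl ring, N6 is the central azide nitrogen with the formal positive charge, and N7 is the terminal atom with the formal negative charge. The drawn bonds pair the cyclohexyl-bearing N9 with the carbon that holds the methylene group, and N7 with the carbon that holds the hydrogen.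

In what comes next, GFN2-xTB gave the Wiberg bond orders and the charges.

How high is the saddle point, then?

The structures and energies were obtained with the neural network potential OrbMol v2. The potential approximates ωB97M-V with def2-TZVPD. A small network trained on related steps at the potential's target DFT level corrected geometries and energies alike.

How long are the two new contacts at the transition state, and does one stand closer than the other? In the calculation, C3-N7 in the transition structure, 2.11 Å, and C8-N9, 2.13 Å, are about the same.

What do those distances amount to in bonding terms? The optimised saddle point shows C3-N7 with a bond order of 0.29 at the saddle point and C8-N9 with a bond order of 0.25.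

How do the bonds of the alkyne and the azide look in the same picture? Here the structure shows C3-C8 with a bond order of 2.58, N9-N6 with a bond order of 1.52 and N6-N7 with a bond order of 2.02.

What do the two new bonds measure once the ring has closed? The triazole has C3-N7 of length 1.35 Å at the path's product end and C8-N9 measuring 1.35 Å at the path's product end.

For the heights, the scale is gas-phase electronic energy, from the two partners' complex.

The step costs an activation barrier of 22.8 kcal/mol. Only one starting arrangement and conformer of the partners was followed.

And where does the step end? The computation yields a -72.2 kcal/mol reaction energy from one end of the path to the other.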